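How can a single step have several barriers, and which number do I quote?

Let us start from the bonds in `C[C@@:6]1(c2ccc([N+](=O)[O-])cc2)[CH2:8][CH:5]=[N:1]1>>C/[C:6](c1ccc([N+](=O)[O-])cc1)=[N:1]/[CH:5]=[CH2:8]`: C8-C6 breaks, C8-C5 rises to a double bond, N1-C6 rises to a double bond, and C5-N1 drops to a single bond. As drawn, from left to right, this step is a four-electron ring opening of a 1-azetine.

Read the left side slowly. The reactant holds a four-membered ring, and one of its carbons carries a methyl group and a para-nitrophenyl group. On the right side that ring is gone, and an open chain stands in its place, with a vinyl group on the nitrogen. Between those two ends lies one saddle point, one structure with one geometry, and that is worth keeping in mind.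

Your question now splits into smaller ones. How high does that structure lie above the reactant? What happens to the figure when the method changes and the geometries stay? What happens when a surrounding medium is added? And where does the step end up?

A number needs its terms named, so here are ours. Energies are given in electronic energy at ωB97M-V/def2-TZVP//B3LYP-D3(BJ)/def2-SVP in the gas phase, unless something else is named, and a barrier is counted from the reactant at its lowest located minimum. The calculation finds a barrier of 37.5 kcal/mol in electronic energy above the reactant at its lowest located minimum at ωB97M-V/def2-TZVP//B3LYP-D3(BJ)/def2-SVP in the gas phase for this step.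

Now change the method: the barrier in electronic energy above the reactant at its lowest located minimum in the gas phase, always with the saddle point and the minima on both sides as optimised at B3LYP-D3(BJ)/def2-SVP, comes to 32.5 kcal/mol at B3LYP-D3(BJ)/def2-SVP, 33.4 kcal/mol at B3LYP/6-31G(d), 35.9 kcal/mol at PBE0-D3(BJ)/def2-SVP, 38.4 kcal/mol at ωB97X-D/6-311+G(d,p) and 37.5 kcal/mol at ωB97M-V/def2-TZVP. It helps to read the shifts one at a time, against the level that supplied the geometries. Set against B3LYP-D3(BJ)/def2-SVP, B3LYP/6-31G(d)//B3LYP-D3(BJ)/def2-SVP moves the barrier, counted from the reactant at its lowest located minimum, by 0.9 kcal/mol, which counts as about the same, both in electronic energy in the gas phase. Next, set against B3LYP-D3(BJ)/def2-SVP, PBE0-D3(BJ)/def2-SVP//B3LYP-D3(BJ)/def2-SVP raises the barrier, counted from the reactant at its lowest located minimum, by 3.4 kcal/mol, both in electronic energy in the gas phase. Then, set against B3LYP-D3(BJ)/def2-SVP, ωB97X-D/6-311+G(d,p)//B3LYP-D3(BJ)/def2-SVP raises the barrier, counted from the reactant at its lowest located minimum, by 5.9 kcal/mol, both in electronic energy in the gas phase.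

Now put a medium around the molecule, with four continuum settings to look at. Going from the gas phase to a conductor-like polarizable continuum model of acetonitrile at B3LYP-D3(BJ)/def2-SVP, in electronic energy, moves the barrier, counted from the reactant at its lowest located minimum, by 0.3 kcal/mol, which counts as about the same, and going from the gas phase to the SMD (solvation model based on density) continuum model of acetonitrile at B3LYP-D3(BJ)/def2-SVP, in electronic energy, moves the barrier, counted from the reactant at its lowest located minimum, by 0.5 kcal/mol, which counts as about the same. In the same way, going from the gas phase to a conductor-like polarizable continuum model of toluene at B3LYP-D3(BJ)/def2-SVP, in electronic energy, moves the barrier, counted from the reactant at its lowest located minimum, by 0.2 kcal/mol, which counts as about the same, and going from the gas phase to the SMD (solvation model based on density) continuum model of toluene at B3LYP-D3(BJ)/def2-SVP, in electronic energy, moves the barrier, counted from the reactant at its lowest located minimum, by 0.6 kcal/mol, which counts as about the same.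

That leaves the other end of the path, the open chain. The step has a reaction energy in electronic energy between the minima at the two ends of the path at B3LYP-D3(BJ)/def2-SVP in the gas phase that comes to -7.0 kcal/mol. It also has a reaction energy in electronic energy between the minima at the two ends of the path at ωB97M-V/def2-TZVP//B3LYP-D3(BJ)/def2-SVP in the gas phase that comes to -2.0 kcal/mol.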